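`Br[c:2]1[cH:4][cH:9]o[cH:5]1.C[C:3](C=O)=[CH2:6]`

You asked what happens to the barrier of this reaction when the group on C3 of the alkene is changed, and what else changes with it.

Let us start with the drawing, here for the formyl member: `Br[c:2]1[cH:4][cH:9]o[cH:5]1.C[C:3](C=O)=[CH2:6]>>C[C@:3]1(C=O)[C@@H:9]2O[C@@H:5]([C:2](Br)=[CH:4]2)[CH2:6]1`. The diene is `Br[c:2]1[cH:4][cH:9]o[cH:5]1`, the same in all five members. Its two reacting carbons are C9 and C5, and both sit next to the ring oxygen. C5 is also bonded to C2, the carbon that carries the bromine, while C9 is bonded to C4, which carries a hydrogen. On the alkene, C6 is a methylene end with two hydrogens. C3 carries a methyl group and the group that varies. The partner of the bromofuran is `C=C(C)C=O` in the formyl member, `C=C(C)C(C)=O` in the acetyl member, `C=C(C)C#N` in the cyano member, `C=C(C)S(C)(=O)=O` in the methylsulfonyl member and `C=C(C)[N+](=O)[O-]` in the nitro member.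

In every member the same bonds change. C9-C3 and C5-C6 form, C3-C6 drops to a single bond, and C4-C2 rises to a double bond. The reacting atoms make a ring of six atoms at the transition state. The varied group stands directly on C3, one of the two alkene carbons that take up a new bond. Sorted by the atom that joins the group to C3, the members fall into three sets: formyl, acetyl and cyano join through carbon, methylsulfonyl through sulfur, nitro through nitrogen. Formyl and acetyl both have a carbon-oxygen double bond on the joining carbon, and the acetyl group has a methyl where the formyl group has a hydrogen.

What might a forecaster make of these drawings, with no numbers at hand? The forecaster reasoned that the ranking would come from the group on C3 alone. The forecaster expected that the nitro group would give the lowest barrier because it would polarize the alkene most. The forecaster thought that the formyl group would come next as a small conjugated carbonyl. The forecaster judged that the acetyl group would sit just above it because its extra methyl would slightly weaken conjugation. The forecaster argued that the methylsulfonyl group would stand higher still because it would not conjugate with the double bond. The forecaster expected that the cyano group would give the highest barrier because it would only weakly lower the empty orbital of the alkene, a mistaken premise, since a cyano group lowers that orbital markedly.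

Now to the computed energies: barriers are counted from the separated molecules; unless something else is named they are given in electronic energy, in the gas phase, at ωB97M-V/def2-TZVP//B3LYP-D3(BJ)/def2-SVP. The blind forecast that the barriers would rise in the order the nitro member, the formyl member, the acetyl member, the methylsulfonyl member and the cyano member does not hold: in rising order of the barrier in electronic energy above the separated molecules at ωB97M-V/def2-TZVP//B3LYP-D3(BJ)/def2-SVP in the gas phase: the methylsulfonyl member, 15.4 kcal/mol; the nitro member, 16.6 kcal/mol; the acetyl member, 19.2 kcal/mol, and the cyano member, 19.9 kcal/mol, and the formyl member, 20.0 kcal/mol, about the same. That sequence spans a range of 4.6 kcal/mol between the lowest and the highest value of the barrier in electronic energy above the separated molecules at ωB97M-V/def2-TZVP//B3LYP-D3(BJ)/def2-SVP in the gas phase in the series.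

Inside the transition states there is one convention to fix as well: by bond order is meant the Wiberg bond order in the IAO basis, by charge the IAO charge, at B3LYP-D3(BJ)/def2-SVP. The transition state is central in all five members. Look at the new bond at C3 for three of the members: C9-C3 has made 22% of its change in bond order at the transition state of the formyl member, C9-C3 has made 25% of its change in bond order at the transition state of the acetyl member, and C9-C3 has made 26% of its change in bond order at the transition state of the nitro member. The two others complete the list: C9-C3 has made 31% of its change in bond order at the transition state of the cyano member, and C9-C3 has made 38% of its change in bond order at the transition state of the methylsulfonyl member. At the other new bond, C5-C6 has made 58% of its change in bond order at the transition state of the formyl member, and C5-C6 has made 52% of its change in bond order at the transition state of the methylsulfonyl member. At the transition state of the formyl member, C5-C6 is further along than C9-C3, and C5-C6 is further along than C9-C3 at the transition state of the nitro member. The optimised structures have C5-C6 at 1.89 Å at the transition state of the formyl member, C5-C6 at 1.92 Å at the transition state of the nitro member and C5-C6 at 2.02 Å at the transition state of the methylsulfonyl member.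

Next come the charges on the two alkene carbons, the methylene end to begin with. In rising order of the charge on C6 at the transition state: the methylsulfonyl member, -0.29 e; the cyano member, -0.26 e, and the nitro member, -0.26 e, and the acetyl member, -0.24 e, and the formyl member, -0.24 e, about the same. At the carbon that carries the varied group, in rising order of the charge on C3 at the transition state: the methylsulfonyl member, -0.26 e; the acetyl member, -0.08 e, and the cyano member, -0.07 e, and the formyl member, -0.07 e, about the same; the nitro member, 0.01 e. Does the charge on C3 go along with the barrier here? Among the five members, in four of the seven pairs that differ in both, the lower barrier in electronic energy above the separated molecules at ωB97M-V/def2-TZVP//B3LYP-D3(BJ)/def2-SVP in the gas phase goes with the more negative charge on C3 at the transition state, in the other three with the more positive: the two do not go one way together.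

Now the reaction energies. In rising order of the reaction energy in electronic energy between the separate, relaxed molecules of the two sides at ωB97M-V/def2-TZVP//B3LYP-D3(BJ)/def2-SVP in the gas phase: the nitro member, -18.7 kcal/mol; the methylsulfonyl member, -17.4 kcal/mol; the cyano member, -15.9 kcal/mol; the acetyl member, -14.8 kcal/mol; the formyl member, -12.2 kcal/mol. Does the reaction energy go along with the barrier here? Among the five members, in six of the seven pairs that differ in both, the lower barrier in electronic energy above the separated molecules at ωB97M-V/def2-TZVP//B3LYP-D3(BJ)/def2-SVP in the gas phase goes with the lower reaction energy between the separate, relaxed molecules of the two sides, in the other one with the higher.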